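`N#Cc1ccc([C@@H:4]2[CH:9]=[CH:1][CH2:2]2)cc1>>N#Cc1ccc(/[CH:4]=[CH:9]/[CH:1]=[CH2:2])cc1`

`CC(C)(C)O[C@H:4]1[CH:9]=[CH:1][CH2:2]1>>CC(C)(C)O/[CH:4]=[CH:9]/[CH:1]=[CH2:2]`

Each of the two reactions drawn here, read from left to right, is an electrocyclic ring opening of a cyclobutene.

Both the 4-cyanophenyl member and the tert-butoxy member start from a cyclobutene ring of four carbon atoms: C4, C9, C1 and C2, joined in that order and closed by the single bond C4-C2. C9-C1 is the ring's double bond, and C2 is a methylene carbon. In both reactions one bond breaks, C4-C2, and no bond forms between atoms not already joined. C9-C1 drops to a single bond. C4-C9 rises to a double bond, and C1-C2 rises to a double bond. The one group that is changed stands on C4, an end of the breaking bond; C4 also carries one hydrogen and is a stereocentre as drawn. In the 4-cyanophenyl member, C4 is bonded to a carbon of a benzene ring that carries a cyano group at the para position. In the tert-butoxy member, C4 is bonded to an oxygen atom, which is bonded to a tertiary butyl group. Each product is an open-chain conjugated diene running C4, C9, C1, C2, with a methylene end at C2, the changed group still on C4, and the C4-C9 double bond drawn trans.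

No lower barrier is named where the two lie within 1.0 kcal/mol; electronic energy and the gas phase apply to every barrier here; each structure is the one optimised at B3LYP-D3(BJ)/def2-SVP, whatever the level of its energy; either member's barrier starts from the reactant at its lowest located minimum.

For the 4-cyanophenyl member the barrier at B3LYP-D3(BJ)/def2-SVP is 27.6 kcal/mol, for the tert-butoxy member it is 23.4 kcal/mol; the tert-butoxy member's is the lower by 4.2 kcal/mol.

The 4-cyanophenyl member's barrier stands at 25.6 kcal/mol and the tert-butoxy member's at 21.7 kcal/mol at B3LYP-D3(BJ)/def2-TZVP; the tert-butoxy member's is the lower by 3.9 kcal/mol.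

From B3LYP-D3(BJ)/def2-SVP to B3LYP-D3(BJ)/def2-TZVP the 4-cyanophenyl member's barrier moves by -2.0 kcal/mol and the tert-butoxy member's by -1.7 kcal/mol; the tert-butoxy member's barrier less the 4-cyanophenyl member's makes a gap of -4.2 kcal/mol before the change and of -3.9 kcal/mol after, a move of 0.3 kcal/mol.

Among 177 counted pairs that 120 reactions of the class form, a barrier's move has a median size of 2.2 kcal/mol, a gap's move one of 0.1 kcal/mol, and eight of ten gaps move by no more than 0.4 kcal/mol; counted over the 110 pairs whose gap is called at B3LYP-D3(BJ)/def2-SVP: the same order at B3LYP-D3(BJ)/def2-TZVP in 98, the other order in none, too close to call in 12; this pair is one of those counted.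

Where a further pair of the class comes in, the gap at B3LYP-D3(BJ)/def2-TZVP is usually found within 0.4 kcal/mol of the gap at B3LYP-D3(BJ)/def2-SVP; a barrier by itself moves by 2.2 kcal/mol in the median, at least twice as far as a gap (0.1 kcal/mol); what is counted is what the change of level does to a pair's gap, not the error of either level.

The gap of this pair moves by 0.3 kcal/mol, which lies within the 0.4 kcal/mol that covers eight cases of ten; the pair's order holds: the tert-butoxy member has the lower barrier at B3LYP-D3(BJ)/def2-SVP and at B3LYP-D3(BJ)/def2-TZVP.

How often such an estimate holds was counted on some computed cases of the class; for further cases it may hold less often.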